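The drawing of this case already shows which groups sit on the reacting atoms: `O=[N+]([O-])/[CH:4]=[CH:3]/[CH:8]=[CH2:6].C[C:7](C(=O)C(F)(F)F)=[CH2:9]>>C[C@@:7]1(C(=O)C(F)(F)F)[CH2:6][CH:8]=[CH:3][C@@H:4]([N+](=O)[O-])[CH2:9]1`. C4 bears the nitro group, and C7 bears a methyl group and the trifluoroacetyl group, while C6 and C9 are methylene ends. As drawn, from left to right, this step is a Diels-Alder reaction. Partner A is `[CH2:6]=[CH:8]/[CH:3]=[CH:4]/[N+](=O)[O-]`, which bears C3, C4, C6 and C8, and partner B is `[CH2:9]=[C:7](C)C(=O)C(F)(F)F`, which bears C7 and C9.

Two bonds form, C6-C7 and C4-C9, so a six-membered ring closes. C6-C8, C3-C4 and C7-C9 each drop to a single bond, and C8-C3 rises to a double bond. C4-C9 joins the nitro-bearing carbon to a methylene end; C6-C7 joins a methylene end to the carbon with the two substituents. Do these two new bonds come equally far at the saddle point, and where does that point lie between reactants and product?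

The transition state is exo, with the trifluoroacetyl group as the reference group. The optimised structure has 2.51 Å for C6-C7 and 2.08 Å for C4-C9 at the transition state. For comparison, the path ends with C6-C7 at 1.55 Å at the product end of the path and C4-C9 at 1.52 Å. How far has each bond come? Here the bond orders are of Wiberg's kind, in the IAO basis, at B3LYP-D3(BJ)/def2-SVP. The bond order of C6-C7 at the transition state, 0.24, is smaller than that of C4-C9, 0.44. C4-C9 is further along than C6-C7 at the transition state. In the calculation, C6-C7 has made 25% of its change in bond order at the transition state, and C4-C9 has made 44% of its change in bond order. The two forming bonds show a synchronicity of 0.73 at the transition state. As for the place on the path, the saddle point is early, and the path runs in one stage.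

How do the two frontier-orbital gaps compare? The gap from the HOMO of partner A to the LUMO of partner B at B3LYP-D3(BJ)/def2-SVP, 5.1 eV, and the gap from the HOMO of partner B to the LUMO of partner A at B3LYP-D3(BJ)/def2-SVP, 4.9 eV, are about the same.

What, then, does the step cost? In what comes next, unless something else is named, an energy here is a free energy (harmonic, 1 M) at ωB97M-V/def2-TZVP on geometries from B3LYP-D3(BJ)/def2-SVP in the gas phase and a barrier is counted from the separated molecules. Bending each partner into shape is the first item: the electronic distortion energy of partner B at B3LYP-D3(BJ)/def2-SVP in the gas phase, 11.5 kcal/mol, is smaller than that of partner A, 18.5 kcal/mol. Between the distorted partners the calculation finds an electronic interaction energy of -19.8 kcal/mol between the two distorted partners at the transition state at B3LYP-D3(BJ)/def2-SVP in the gas phase.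

How high is the barrier? The computed climb is a barrier of 31.6 kcal/mol above the separated molecules, in free energy (harmonic, 1 M) at ωB97M-V/def2-TZVP//B3LYP-D3(BJ)/def2-SVP in the gas phase. The step ends with a reaction energy of -26.9 kcal/mol between the separate, relaxed molecules of the two sides, in free energy (harmonic, 1 M) at ωB97M-V/def2-TZVP//B3LYP-D3(BJ)/def2-SVP in the gas phase.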